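`O=C(C(F)(F)F)[C@@H:4]1[CH2:8][C@@H:5]2[CH:1]=[CH:11][C@H:10]1[CH:2]=[CH:9]2>>O=C(C(F)(F)F)[CH:4]=[CH2:8].[cH:5]1[cH:1][cH:11][cH:10][cH:2][cH:9]1`

`CC(C)(C)[C@@H:4]1[CH2:8][C@H:5]2[CH:1]=[CH:11][C@@H:10]1[CH:2]=[CH:9]2>>CC(C)(C)[CH:4]=[CH2:8].[cH:5]1[cH:1][cH:11][cH:10][cH:2][cH:9]1`

The two reactions drawn here belong to one class: read from left to right, each is a retro-Diels-Alder loss of an alkene from a bicyclooctadiene to an arene.

The skeleton stays the same in both reactions: a six-membered carbon ring runs C5, C1, C11, C10, C2, C9, with double bonds C1-C11 and C2-C9 as drawn. A saturated two-carbon bridge spans that ring from one bridgehead to the other. Bridgehead C5 carries the methylene carbon C8, bridgehead C10 carries C4, and C4 and C8 are bonded to each other.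

In the trifluoroacetyl member and the tert-butyl member alike, two bonds break, C5-C8 and C10-C4, and the bridge leaves as one piece. No bond forms between atoms that were apart. C4-C8 rises to a double bond, and the six-membered ring comes away as benzene.

The one group that changes sits directly on C4, an atom of the breaking bond C10-C4 and of C4-C8. In the trifluoroacetyl member, C4 is bonded to a ketone carbonyl carbon that carries a trifluoromethyl group. In the tert-butyl member, C4 is bonded to a carbon that carries three methyl groups. Each member's group stays on its alkene product, with C8 as the methylene end.

Which barrier is the lower is said only for gaps over 1.0 kcal/mol; each structure is optimised at B3LYP-D3(BJ)/def2-SVP, and the harmonic frequencies are computed on it at the same level; the zero of both barriers is the reactant at its lowest located minimum; the level B3LYP-D3(BJ)/def2-SVP and the gas phase apply to every barrier here; a free energy here means 298.15 K and an ideal gas at 1 atm for every molecule.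

The barriers in electronic energy are 18.2 kcal/mol for the trifluoroacetyl member and 29.0 kcal/mol for the tert-butyl member; the gap is 10.8 kcal/mol, and the lower barrier is the trifluoroacetyl member's.

In free energy the barrier is 16.0 kcal/mol for the trifluoroacetyl member and 26.0 kcal/mol for the tert-butyl member: the trifluoroacetyl member has the lower barrier, by 10.0 kcal/mol.

The change from electronic energy to free energy moves the trifluoroacetyl member's barrier by -2.2 kcal/mol and the tert-butyl member's by -3.0 kcal/mol; the tert-butyl member's barrier less the trifluoroacetyl member's makes a gap of +10.8 kcal/mol before the change and of +10.0 kcal/mol after, a move of 0.8 kcal/mol.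

Among 130 counted pairs that 110 reactions of the class form, a barrier's move has a median size of 2.9 kcal/mol, a gap's move one of 0.2 kcal/mol, and eight of ten gaps move by no more than 0.6 kcal/mol; taken over the 61 pairs whose gap is called in electronic energy: the same order in free energy in 60, the other order in none, too close to call in 1; this pair is one of those counted.

For a further pair of this class, the gap in free energy is estimated as the gap in electronic energy, plus or minus 0.6 kcal/mol in eight cases of ten; a barrier by itself moves by 2.9 kcal/mol in the median, at least twice as far as a gap (0.2 kcal/mol); these numbers leave aside how near the harmonic treatment comes to the truth.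

With 0.8 kcal/mol, the move of this pair's gap lies beyond the allowance of 0.6 kcal/mol; and the order stands: the lower barrier is the trifluoroacetyl member's in electronic energy and in free energy.

How often such an estimate holds was counted on some computed cases of the class; for further cases it may hold less often.

B3LYP-D3(BJ)/def2-SVP puts the electronic barriers too low: on the same geometries ωB97M-V/def2-TZVP gives 26.8 kcal/mol for the trifluoroacetyl member and 36.2 kcal/mol for the tert-butyl member.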